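In `c1nc(-c2occc2)ncc1[CH:10]=[O:3].[CH:8](/C)=[CH:6]\[N:2]1[C@H]([C:7]([OH:1])=O)CCC1>>c1(cnc(-c2ccco2)nc1)[C@@H:10]([C@@H:8](/[CH:6]=[N+:2]1\CCC[C@H]1[C:7](=O)[O-:1])C)[OH:3]`, C10 is the aldehyde carbon: it is double-bonded to O3 and attached to a six-membered ring with two nitrogen atoms, and that ring carries a furan ring. In the other reactant, C8 bears a methyl group and is double-bonded to C6. C6 is attached to N2, the nitrogen of a five-membered ring, and the ring carbon next to N2 carries the carboxylic acid group, made up of C7, O1, H1 and a second oxygen. What happens here is an addition of a proline enamine to an aldehyde. Between the drawn structures, C10-C8 forms, O3-H1 forms and H1-O1 breaks. C6-C8 falls to a single bond, N2-C6 becomes double and O3-C10 turns into a single bond. In the product, N2 has a positive formal charge and O1 a negative one.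

How high is the saddle point of this step, and does the answer remain one number when the kind of energy or the zero of the count is changed? Throughout, counting starts at the isolated molecules, with gas-phase electronic energy, unless noted. A neural network potential named OrbMol v2 yielded both energies and geometries. The saddle point of this step has a barrier of 4.5 kcal/mol in electronic energy above the isolated molecules. The path was traced from a single starting conformer.

Free energy is the next kind to place. The treatment of low modes after Grimme gives each vibration an entropy between that of a harmonic oscillator and that of a free rotor, the softer the vibration, the closer to the rotor, while zero-point energy and enthalpy stay harmonic. The barrier counted from the isolated molecules goes up by 15.4 kcal/mol when free energy (low modes after Grimme, 1 atm and 298 K) replaces electronic energy. The saddle point then carries a barrier of 19.9 kcal/mol in free energy above the isolated molecules.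

Which zero does a quoted value belong to? Two reacting molecules offer two zeros for the count. From the complex of the two partners the electronic barrier is 9.3 kcal/mol higher than from the isolated molecules. The same saddle point has a barrier of 13.8 kcal/mol in electronic energy above the complex of the two partners. Its free-energy counterpart is a barrier of 15.0 kcal/mol in free energy above the partners' complex.

This step has a 0.6 kcal/mol reaction energy in electronic energy between the two end minima (a count that starts at the reactant complex). The potential imitates ωB97M-V/def2-TZVPD. To agree with DFT on like steps, the energy of the saddle point was lowered by three tenths of a kcal/mol. Electronic energies hold no zero-point energy, and a hydrogen moves in this step.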